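`C[S@@:3]([CH2:4][C:9](c1ccccc1Cl)=[CH2:1])=[O:5]>>C[S:3][O:5][CH2:1][C:9](c1ccccc1Cl)=[CH2:4]`

`COC(=O)C[C:9](=[CH2:1])[CH2:4][S@@:3](C)=[O:5]>>COC(=O)C[C:9]([CH2:1][O:5][S:3]C)=[CH2:4]`

As drawn, from left to right, either reaction is a [2,3]-sigmatropic rearrangement of an allylic sulfoxide or selenoxide (the Mislow-Evans type).

Same in both the 2-chlorophenyl member and the (methoxycarbonyl)methyl member: sulfur S3 carries a methyl group and O5, and S3 is joined through the methylene C4 to C9, which has a double bond to the terminal methylene C1. So each reactant is an allyl unit, C4, C9 and C1, with the sulfoxide on C4. Bond changes, the same for both: C1-O5 forms and C4-S3 breaks. C1-C9 drops to a single bond, C9-C4 rises to a double bond, and S3-O5 drops to a single bond. At the transition state the reacting atoms S3, C4, C9, C1 and O5 form a ring of five atoms. Each product has O5 between S3 and C1, the methyl group still on S3, and C4 as the new terminal methylene on C9.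

One thing differs: the group on C9. As drawn, C9 itself forms and breaks no bond, and it stands next to C1 and C4, the two carbons that do. In the 2-chlorophenyl member, C9 holds a benzene ring directly, with chlorine on the ring carbon next to the point of attachment. In the (methoxycarbonyl)methyl member, C9 holds a methylene that carries a methyl ester.

For either member a barrier is the height above the reactant at its lowest located minimum; both media are asked on one set of geometries, optimised in the gas phase; all barriers here are electronic energies from one level, B3LYP-D3(BJ)/def2-SVP; which barrier is the lower is said only for gaps over 1.0 kcal/mol.

The barriers in the gas phase are 13.1 kcal/mol for the 2-chlorophenyl member and 15.8 kcal/mol for the (methoxycarbonyl)methyl member; between the two lies a gap of 2.7 kcal/mol, the 2-chlorophenyl member being the lower.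

The 2-chlorophenyl member comes to a barrier of 15.9 kcal/mol in a conductor-like polarizable continuum model of acetonitrile, the (methoxycarbonyl)methyl member to one of 18.7 kcal/mol; the 2-chlorophenyl member's is the lower by 2.8 kcal/mol.

The 2-chlorophenyl member's barrier moves by +2.8 kcal/mol from the gas phase to the conductor-like model of acetonitrile, the (methoxycarbonyl)methyl member's by +2.9 kcal/mol; the gap, the (methoxycarbonyl)methyl member's barrier less the 2-chlorophenyl member's, goes from +2.7 kcal/mol to +2.8 kcal/mol: a move of 0.1 kcal/mol.

For the 156 pairs counted in this class, which 125 reactions make up, the sizes of the moves have these medians: 2.8 kcal/mol for a barrier, 0.5 kcal/mol for a gap; for eight of ten gaps the move is 1.2 kcal/mol or less; the order that is called in the gas phase, in 86 pairs, stands in the conductor-like model of acetonitrile in 73, is turned round in none and is too close to call in 13; the count holds this pair too.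

Turning to a further pair of the class, carry the gap over from the gas phase to the conductor-like model of acetonitrile unchanged and allow 1.2 kcal/mol, which covers eight cases of ten; against a gap's 0.5 kcal/mol, a barrier's own median move is 2.8 kcal/mol: twice as much or more; what is counted is how the change of medium carries through a pair, not the error of the continuum model.

With 0.1 kcal/mol, the move of this pair's gap lies within the 1.2 kcal/mol that eight of ten keep; the 2-chlorophenyl member has the lower barrier in the gas phase and in the conductor-like model of acetonitrile alike: the order holds.

How often such an estimate holds was counted on some computed cases of the class; for further cases it may hold less often.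

With the geometries unchanged, a better level, ωB97M-V/def2-TZVP, gives gas-phase barriers of 25.8 kcal/mol for the 2-chlorophenyl member and 29.9 kcal/mol for the (methoxycarbonyl)methyl member.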